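`CCOC(=O)C[C:7](CC(=O)OCC)=[O+:8][O-:6]`

The reacting carbon C7 bears no hydrogen and carries two identical side arms, each a methylene group bound to the carbonyl carbon of an ethyl ester: `CCOC(=O)C[C:7](CC(=O)OCC)=[O+:8][O-:6]>>CCOC(=O)C[C:7]1(CC(=O)OCC)[O:8][O:6]1`. The step drawn here, read from left to right, is a closure of a carbonyl oxide to a dioxirane. Each ester carbonyl carbon stands two bonds from C7, with a methylene carbon between them. The two arms are drawn alike, so the two carbon substituents of C7 cannot be told apart in the drawing. In the reactant, C7 is joined to three atoms: the two methylene carbons and O8, its one oxygen, which it holds by a double bond. O8 is the central atom of the chain and carries a formal positive charge; O6 is the terminal atom, joined to O8 alone, and carries a formal negative charge. The molecule as a whole is neutral. One molecule enters the step and one leaves it, with the same atoms in both. The terminal oxygen O6 closes onto C7, and the new bond C7-O6 forms, while C7-O8 drops to a single bond. The product `CCOC(=O)C[C:7]1(CC(=O)OCC)[O:8][O:6]1` has a new three-membered ring of one carbon and two oxygens; C7 now bears four single bonds, two to methylene carbons and two to oxygen, and neither oxygen carries a formal charge. Gas phase, electronic energies, barriers from the reactant at its lowest located minimum; the geometries come from B3LYP-D3(BJ)/def2-SVP. At M06-2X/def2-TZVP this step's barrier is 22.4 kcal/mol, at ωB97M-V/def2-TZVP 20.3 kcal/mol: a move by -2.1 kcal/mol. In its class 32 steps are computed alike, median move -2.5 kcal/mol; between -2.8 kcal/mol and -2.3 kcal/mol fall eight of ten moves: this step lies over the upper end of that span. For a next step of this class computed alike, add the class's median to its barrier at M06-2X/def2-TZVP and allow 0.3 kcal/mol either way for the barrier at ωB97M-V/def2-TZVP: in the class itself that held for eight of ten or more of the steps. By themselves this step's two barriers differ by 2.1 kcal/mol; the sum with the median is 19.9 kcal/mol, 0.4 kcal/mol the distance left: outside the allowance. This step belongs to the 32 steps counted.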